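A: Read the left side of `C[C:4](=O)[O:1]/[CH:5]=[CH:9]\[C:6](c1ccccc1)=[O:3]>>C[C:4](=O)[O:3]/[C:6](c1ccccc1)=[CH:9]\[CH:5]=[O:1]`: O1 carries the acetyl group through C4 and sits on the alkene carbon C5. C5 is double-bonded to C9, and C9 is joined to C6, which bears a phenyl ring and the ketone oxygen O3. On the right, O3 carries the acetyl group and sits on C6, and C5 is an aldehyde carbon with O1 as its oxygen.

B: Which bonds have to change?

A: O3-C4 forms and O1-C4 breaks. C6-C9 rises to a double bond, and C5-O1 rises to a double bond. O3-C6 drops to a single bond, and C9-C5 drops to a single bond. The phenyl ring on C6 and the methyl group on C4 appear in no bond that changes. The step drawn here, read from left to right, is a 1,5-shift of an acyl group between the two oxygens of an enol ester of a 1,3-dicarbonyl compound.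

B: Where were the structures found?

A: The saddle point and the minima on both sides were optimised at B3LYP-D3(BJ)/def2-SVP, and every other level is a single point on those structures. Energies are given in electronic energy at B3LYP-D3(BJ)/def2-SVP in the gas phase, unless something else is named, and a barrier is counted from the reactant at its lowest located minimum.

B: How high is the saddle point, and how far does that number differ from level to level? Begin with the level that keeps the functional and changes the basis set.

A: In electronic energy in the gas phase, the change from B3LYP-D3(BJ)/def2-SVP to B3LYP-D3(BJ)/def2-TZVP//B3LYP-D3(BJ)/def2-SVP moves the barrier, counted from the reactant at its lowest located minimum, by 0.7 kcal/mol, which counts as about the same.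

B: And the next level?

A: In electronic energy in the gas phase, the change from B3LYP-D3(BJ)/def2-SVP to M06-2X/6-311+G(d,p)//B3LYP-D3(BJ)/def2-SVP raises the barrier, counted from the reactant at its lowest located minimum, by 4.2 kcal/mol.

B: What about the remaining two?

A: In electronic energy in the gas phase, the change from B3LYP-D3(BJ)/def2-SVP to ωB97M-V/def2-TZVP//B3LYP-D3(BJ)/def2-SVP raises the barrier, counted from the reactant at its lowest located minimum, by 2.9 kcal/mol. For the last of them, in electronic energy in the gas phase, the change from B3LYP-D3(BJ)/def2-SVP to ωB97X-D/6-311+G(d,p)//B3LYP-D3(BJ)/def2-SVP raises the barrier, counted from the reactant at its lowest located minimum, by 3.4 kcal/mol.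

B: Now the barriers themselves, in that order.

A: Keeping the structures of the saddle point and of the minima on both sides as B3LYP-D3(BJ)/def2-SVP gave them, the barrier in electronic energy above the reactant at its lowest located minimum in the gas phase is 13.1 kcal/mol at B3LYP-D3(BJ)/def2-SVP, 13.8 kcal/mol at B3LYP-D3(BJ)/def2-TZVP, 17.3 kcal/mol at M06-2X/6-311+G(d,p), 16.0 kcal/mol at ωB97M-V/def2-TZVP and 16.5 kcal/mol at ωB97X-D/6-311+G(d,p).

B: What lies between the two sides of the step?

A: For the two sides, the calculation gives a 1.0 kcal/mol reaction energy in electronic energy between the separate, relaxed molecules of the two sides at B3LYP-D3(BJ)/def2-SVP in the gas phase. Next stands a 1.8 kcal/mol reaction energy in electronic energy between the separate, relaxed molecules of the two sides at B3LYP-D3(BJ)/def2-TZVP//B3LYP-D3(BJ)/def2-SVP in the gas phase. Then come a 1.6 kcal/mol reaction energy in electronic energy between the separate, relaxed molecules of the two sides at M06-2X/6-311+G(d,p)//B3LYP-D3(BJ)/def2-SVP in the gas phase and a 2.3 kcal/mol reaction energy in electronic energy between the separate, relaxed molecules of the two sides at ωB97M-V/def2-TZVP//B3LYP-D3(BJ)/def2-SVP in the gas phase. The remaining level gives a 2.5 kcal/mol reaction energy in electronic energy between the separate, relaxed molecules of the two sides at ωB97X-D/6-311+G(d,p)//B3LYP-D3(BJ)/def2-SVP in the gas phase.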